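In the drawn reaction `CC(=O)[C:5]#[N+:4][S-:9].CC[C:3]#[C:6]C(=O)OC>>CC[c:3]1[s:9][n:4][c:5](C(C)=O)[c:6]1C(=O)OC`, an acetyl group sits on C5, an ethyl group on C3 and a methyl ester group on C6. As drawn, from left to right, this step is a 1,3-dipolar cycloaddition of a nitrile sulfide to an alkyne. The nitrile sulfide `CC(=O)[C:5]#[N+:4][S-:9]` is an open chain of three reacting atoms: C5 is joined by a triple bond to N4, which bears a formal positive charge, and N4 is joined to S9, the chain end, which bears a formal negative charge. The alkyne `CC[C:3]#[C:6]C(=O)OC` holds its triple bond between C3 and C6, with one substituent on each of these two carbons. The product `CC[c:3]1[s:9][n:4][c:5](C(C)=O)[c:6]1C(=O)OC` is an isothiazole, an uncharged five-membered ring with the atom sequence C3, S9, N4, C5, C6. Two bonds form: C5-C6 forms between the acetyl-bearing carbon and the ester-bearing carbon, and S9-C3 forms between the sulfur end of the chain and the ethyl-bearing carbon. The acetyl and ester groups stand on adjacent ring atoms. The triple bonds C5-N4 and C6-C3 of the reactants appear in the product as bonds of the ring. No atom of either reactant is lost.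

All energies are electronic energies in the gas phase; the two levels differ in how the energy is computed, not in the structures: the geometries are those of B3LYP-D3(BJ)/def2-SVP; each reaction energy is taken between the separate, relaxed molecules of the two sides. This step's reaction energy is -75.7 kcal/mol at B3LYP/def2-SVP and -86.5 kcal/mol at B3LYP-D3(BJ)/def2-SVP; the shift is -10.8 kcal/mol. Within the class, over 396 counted steps, the median shift is -8.8 kcal/mol and eight of ten fall between -10.6 kcal/mol and -7.0 kcal/mol; this step is among those counted and lies under that span. For a further step in this class, its reaction energy at B3LYP/def2-SVP less 8.8 kcal/mol stands for the one at B3LYP-D3(BJ)/def2-SVP; 1.8 kcal/mol is the margin (how far that span reaches from its median); the margin is on the shift between the two levels alone, not on how accurate either level is. Applied to this step, the rule turns -75.7 kcal/mol into -84.5 kcal/mol (less 8.8 kcal/mol), against -86.5 kcal/mol at B3LYP-D3(BJ)/def2-SVP; the two values lie 2.0 kcal/mol apart, outside the margin.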